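Look first at the ring of four atoms at the transition state of this step, `N#CC[NH:1][CH:3]=O>>[H][H].N#CC[N:1]=[C:3]=O`: C3, N1, H1 and H3. What do you see on the left of the arrow? N1 carries H1 and a methylene group with the cyano group on it, and C3 carries H3 and a doubly bonded oxygen. What has to happen? One bond forms, H3-H1, and two bonds break, C3-H3 and N1-H1. C3-N1 rises to a double bond, so C3 ends up with double bonds to both N1 and the oxygen. The cyano group and the methylene group stay as drawn, and the two hydrogens leave as one molecule.

The saddle point and the minima on both sides were optimised at B3LYP-D3(BJ)/def2-SVP. Every other level you meet today is a single point on those geometries. So two questions are open. What does each level give for the barrier? And how far does each number lie from the one at the level of the geometry?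

What follows is electronic energy at B3LYP-D3(BJ)/def2-SVP in the gas phase wherever nothing else is named, with each barrier counted from the minimum at the reactant end of the path. How high is the saddle point, then? The calculation gives a barrier of 82.9 kcal/mol in electronic energy above the minimum at the reactant end of the path at B3LYP-D3(BJ)/def2-SVP in the gas phase. The first single point brings a barrier of 83.1 kcal/mol in electronic energy above the minimum at the reactant end of the path at B3LYP/def2-SVP//B3LYP-D3(BJ)/def2-SVP in the gas phase. The second single point, with a different name on both functional and basis set, brings a barrier of 85.1 kcal/mol in electronic energy above the minimum at the reactant end of the path at ωB97M-V/def2-TZVP//B3LYP-D3(BJ)/def2-SVP in the gas phase.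

What about the two ends of the path? Here you start with a reaction energy in electronic energy between the minima at the two ends of the path at B3LYP-D3(BJ)/def2-SVP in the gas phase that comes to 27.7 kcal/mol. Next comes a reaction energy in electronic energy between the minima at the two ends of the path at B3LYP/def2-SVP//B3LYP-D3(BJ)/def2-SVP in the gas phase that comes to 27.2 kcal/mol. The third entry is a reaction energy in electronic energy between the minima at the two ends of the path at ωB97M-V/def2-TZVP//B3LYP-D3(BJ)/def2-SVP in the gas phase that comes to 28.4 kcal/mol.

Now back to the barrier, and to the second question. Take the levels in the order you have just heard them. Set against B3LYP-D3(BJ)/def2-SVP, B3LYP/def2-SVP//B3LYP-D3(BJ)/def2-SVP moves the barrier, counted from the minimum at the reactant end of the path, by 0.2 kcal/mol, which counts as about the same, both in electronic energy in the gas phase. And the remaining level? Set against B3LYP-D3(BJ)/def2-SVP, ωB97M-V/def2-TZVP//B3LYP-D3(BJ)/def2-SVP raises the barrier, counted from the minimum at the reactant end of the path, by 2.2 kcal/mol, both in electronic energy in the gas phase.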